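`CC[C:4](C)=[N+:9]=[N-:5].O=C[CH:1]=[CH2:6]`

Two bonds have to be made: C4-C1 forms and N5-C6 forms. Nothing is marked as breaking. I start from that.

Who brings what? The diazo compound `CC[C:4](C)=[N+:9]=[N-:5]` carries C4, N9 and N5 in a row. C4 holds an ethyl and a methyl group. N9 bears the formal positive charge, N5 the negative one. The partner is `O=C[CH:1]=[CH2:6]`. Its C1 carries the aldehyde group. C6 is the methylene end.

I join the ends. C4 goes to C1, N5 goes to C6. The product is `CC[C@:4]1(C)[N:9]=[N:5][CH2:6][C@@H:1]1C=O`. I walk round its ring: C4, N9, N5, C6, C1, back to C4. Five atoms as drawn. C4-N9 drops to a single bond. C1-C6 drops to a single bond. C4 and C1 both become stereocentres, and the aldehyde group stays untouched on C1.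

Now the saddle point. The reacting atoms form a ring of five atoms there, and the aldehyde carbonyl group is s-trans to the reacting C1-C6 double bond. I take that as given and move on.

I need energies, and for that a convention. Here it is: the level is B3LYP-D3(BJ)/def2-SVP in the gas phase and the energies are given in electronic energy, unless something else is named; a barrier is counted from the separated molecules. The saddle point and the minima on both sides were optimised at this level. Every other level is a single point on those geometries.

What is open? How high is the barrier at the geometry's own level? What does each of the other three levels do to that number? Which way, and by how much?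

I take the shifts one level at a time, keeping the small basis set while I can. To begin, going from B3LYP-D3(BJ)/def2-SVP to PBE0-D3(BJ)/def2-SVP//B3LYP-D3(BJ)/def2-SVP, in electronic energy in the gas phase, lowers the barrier, counted from the separated molecules, by 1.1 kcal/mol. Next level: going from B3LYP-D3(BJ)/def2-SVP to ωB97X-D/def2-SVP//B3LYP-D3(BJ)/def2-SVP, in electronic energy in the gas phase, raises the barrier, counted from the separated molecules, by 2.9 kcal/mol. Then the one with the other basis set: going from B3LYP-D3(BJ)/def2-SVP to ωB97M-V/def2-TZVP//B3LYP-D3(BJ)/def2-SVP, in electronic energy in the gas phase, raises the barrier, counted from the separated molecules, by 3.4 kcal/mol.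

Now the barriers themselves, same order. For the geometry's own level the calculation finds a barrier in electronic energy above the separated molecules at B3LYP-D3(BJ)/def2-SVP in the gas phase that comes to 3.1 kcal/mol. The second entry is a barrier in electronic energy above the separated molecules at PBE0-D3(BJ)/def2-SVP//B3LYP-D3(BJ)/def2-SVP in the gas phase that comes to 2.0 kcal/mol. The third is a barrier in electronic energy above the separated molecules at ωB97X-D/def2-SVP//B3LYP-D3(BJ)/def2-SVP in the gas phase that comes to 6.0 kcal/mol. The fourth is a barrier in electronic energy above the separated molecules at ωB97M-V/def2-TZVP//B3LYP-D3(BJ)/def2-SVP in the gas phase that comes to 6.5 kcal/mol.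

Last, the reaction energies, again in that order. The ring closure comes with a reaction energy of -33.2 kcal/mol in electronic energy between the separate, relaxed molecules of the two sides at B3LYP-D3(BJ)/def2-SVP in the gas phase. Beside it I write a reaction energy of -41.6 kcal/mol in electronic energy between the separate, relaxed molecules of the two sides at PBE0-D3(BJ)/def2-SVP//B3LYP-D3(BJ)/def2-SVP in the gas phase. Then comes a reaction energy of -41.0 kcal/mol in electronic energy between the separate, relaxed molecules of the two sides at ωB97X-D/def2-SVP//B3LYP-D3(BJ)/def2-SVP in the gas phase. The list closes with a reaction energy of -39.6 kcal/mol in electronic energy between the separate, relaxed molecules of the two sides at ωB97M-V/def2-TZVP//B3LYP-D3(BJ)/def2-SVP in the gas phase.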